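`CC[N+:5](=[CH2:2])[O-:8].CO/[CH:4]=[CH:9]/C>>CC[N:5]1[CH2:2][C@@H:9](C)[C@H:4](OC)[O:8]1`

`CC[N+:5](=[CH2:2])[O-:8].C/[CH:9]=[CH:4]/C>>CC[N:5]1[CH2:2][C@@H:9](C)[C@H:4](C)[O:8]1`

The two reactions shown share their class: either one, taken from left to right as drawn, is a 1,3-dipolar cycloaddition of a nitrone to an alkene.

The methoxy member carries a methoxy group on C4, and the methyl member carries a methyl group on that same atom. On the left-hand side of each reaction stand two separate molecules: the nitrone, with the double bond C2-N5, a positive formal charge on N5 and a negative formal charge on O8, and the alkene, with the double bond C9-C4. On the right-hand side stands one neutral molecule, a five-membered ring that runs through N5, C2, C9, C4 and O8. The right-hand side has two bonds that the left-hand side lacks: C2-C9 forms between the methylene end of the nitrone and one alkene carbon, and O8-C4 forms between the nitrone oxygen and the other alkene carbon. C2-N5 drops to a single bond and C9-C4 drops to a single bond, so both double bonds are gone, and the two formal charges with them. On each side the changed group sits on C4, itself an atom whose bonds change. In the ring, that places it one bond away from O8 and from C9.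

Two reaction energies within 1.0 kcal/mol of each other are too close to call; otherwise the more negative one is named as the lower; reactants and products keep the structures optimised at B3LYP-D3(BJ)/def2-SVP, where their harmonic frequencies are computed as well; what is compared throughout is the reaction energy at B3LYP-D3(BJ)/def2-SVP in the gas phase; a reaction energy is, for both members, the difference between the separate, relaxed molecules of the two sides, left-hand side subtracted from right-hand side; zero-point correction means adding, for each molecule, the energy that its harmonic vibrations keep at absolute zero.

In electronic energy the methoxy member shows a reaction energy of -34.7 kcal/mol, the methyl member one of -31.3 kcal/mol; the methoxy member's reaction energy is the lower of the two, by 3.4 kcal/mol.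

The methoxy member's reaction energy in the zero-point-corrected energy amounts to -30.9 kcal/mol, the methyl member's to -26.7 kcal/mol: the methoxy member is lower in reaction energy by 4.2 kcal/mol.

The difference, the methyl member's reaction energy less the methoxy member's, is itself a reaction energy: that of a formal exchange, the methyl member's reaction run forwards and the methoxy member's run backwards.

From electronic energy to the zero-point-corrected energy, +3.8 kcal/mol is the shift of the methoxy member's reaction energy and +4.6 kcal/mol that of the methyl member's; with its sign, the difference is +3.4 kcal/mol before and +4.2 kcal/mol after the change, 0.8 kcal/mol apart.

For 286 pairs from 353 reactions of the class, one reaction energy shifts by 4.3 kcal/mol and a pair's difference by 0.2 kcal/mol (median sizes); in eight pairs out of ten the difference changes by 0.5 kcal/mol at most; a lower member can be named in electronic energy in 195 pairs: in the zero-point-corrected energy the same member is lower in 190, the other in none, and the call is too close in 5; this pair was itself counted.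

For one more pair from the class, the difference in the zero-point-corrected energy can be put equal to the one in electronic energy, a rule that is off by 0.5 kcal/mol or less eight times out of ten; the lower member stays the lower in 190 of 195 pairs that can be ranked; for a single reaction energy the median shift is 4.3 kcal/mol, two times the difference's 0.2 kcal/mol or more; the accuracy of the harmonic treatment is not what these counts test.

This pair's own difference changes by 0.8 kcal/mol between the two settings, outside the rule's 0.5 kcal/mol; in electronic energy as in the zero-point-corrected energy, the lower reaction energy belongs to the methoxy member.

How often such an estimate holds was counted on some computed cases of the class; for further cases it may hold less often.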